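`C[c:5]1[n:2][n:7][cH:11][n:10][n:4]1.C1CC([CH:8]=[CH2:9])C1>>C[C@@:5]12[N:2]=[N:7][C@@H:11]([N:10]=[N:4]1)[CH2:9][C@H:8]2C1CCC1`

`C[c:5]1[n:2][n:7][cH:11][n:10][n:4]1.C1CC1[CH:8]=[CH2:9]>>C[C@@:5]12[N:2]=[N:7][C@@H:11]([N:10]=[N:4]1)[CH2:9][C@H:8]2C1CC1`

As drawn, from left to right, either reaction is a Diels-Alder reaction of an azine with an alkene or allene.

The azine is the same in both reactions: a tetrazine, a six-membered ring of four nitrogens and two carbons. C5 carries a methyl group and C11 a hydrogen; these two carbons stand opposite each other in the ring, with N2 and N7 along one side and N4 and N10 along the other. In the cyclobutyl member and the cyclopropyl member alike, the partner is an alkene with the double bond C8-C9 and a bare methylene end at C9. In both, two bonds form: C5-C8 and C11-C9. C8-C9 drops to a single bond. In the azine ring, C5-N2, C5-N4, N7-C11 and N10-C11 drop to single bonds, while N2-N7 and N4-N10 rise to double bonds. The one group that changes sits on C8, an atom that gains a bond, the new one to C5. The cyclobutyl member has a cyclobutyl group there, and the cyclopropyl member a cyclopropyl group. The cyclobutyl ring has four carbons, the cyclopropyl ring three. Each product is a bridged bicycle with C5 and C11 as bridgeheads, linked through N2-N7, N4-N10 and C8-C9.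

A barrier means, for both members, the height above the separated molecules; each structure is optimised at B3LYP-D3(BJ)/def2-SVP, and the harmonic frequencies are computed on it at the same level; at 1.0 kcal/mol or less a gap counts as too close to call; the level B3LYP-D3(BJ)/def2-SVP and the gas phase apply to every barrier here; the free energies are for 298.15 K, each molecule taken as an ideal gas at 1 atm; at the saddle point the two molecules move as one: of two molecules' translation and rotation only one molecule's is left, and the free energy counts that loss where the electronic energy does not.

In electronic energy, the cyclobutyl member has a barrier of 8.6 kcal/mol and the cyclopropyl member one of 10.0 kcal/mol: the two lie 1.4 kcal/mol apart, and the cyclobutyl member has the lower barrier.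

The barriers in free energy are 25.7 kcal/mol for the cyclobutyl member and 26.5 kcal/mol for the cyclopropyl member; with 0.8 kcal/mol between the two, the barriers are too close to call.

The change from electronic energy to free energy moves the cyclobutyl member's barrier by +17.1 kcal/mol and the cyclopropyl member's by +16.5 kcal/mol; taken as the cyclopropyl member's barrier less the cyclobutyl member's, the gap is +1.4 kcal/mol in electronic energy and +0.8 kcal/mol in free energy, a move of 0.6 kcal/mol.

Taking the counted pairs of the class together, 319 pairs of 277 reactions, a single barrier moves by a median of 15.9 kcal/mol, the gap of a pair by a median of 0.6 kcal/mol, signs left aside; eight of ten gaps stay within 1.1 kcal/mol; taken over the 193 pairs whose gap is called in electronic energy: the same order in free energy in 157, the other order in none, too close to call in 36; this pair is one of those counted.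

With a further pair of the class in view, the estimate of the gap in free energy is the gap in electronic energy, to within 1.1 kcal/mol in eight cases of ten; the barriers themselves move at least twice as far: 15.9 kcal/mol in the median against 0.6 kcal/mol; how true the harmonic treatment is lies outside these numbers.

This pair's own move of the gap, 0.6 kcal/mol, lies within the 1.1 kcal/mol that covers eight cases of ten; and the order that is called in electronic energy cannot be called in free energy.

How often such an estimate holds was counted on some computed cases of the class; for further cases it may hold less often.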